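`CC(=O)c1ccc([C@H:8]2[CH:4]=[C:6](C(F)(F)F)[O:3]2)cc1>>CC(=O)c1ccc(/[CH:8]=[CH:4]/[C:6](C(F)(F)F)=[O:3])cc1`

`C[Si](C)(C)[C@H:8]1[CH:4]=[C:6](C(F)(F)F)[O:3]1>>C[Si](C)(C)/[CH:8]=[CH:4]/[C:6](C(F)(F)F)=[O:3]`

Read from left to right, both reactions drawn here are of one class: each is a four-electron ring opening of a 2H-oxete.

Both members share the same core: a four-membered ring of O3, C8, C4 and C6, with a double bond between C4 and C6 and a trifluoromethyl group on C6. O3 sits in the ring between C6 and C8, and C8 is the saturated ring carbon, bearing one hydrogen.

The bond changes as drawn are the same in both. O3-C8 breaks, and that opens the ring. No new bond forms between atoms that were apart. O3-C6 rises to a double bond, C4-C8 rises to a double bond, and C6-C4 drops to a single bond.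

The one group that changes sits directly on C8, a reacting atom that loses its bond to O3. In the 4-acetylphenyl member, C8 carries a benzene ring with an acetyl group at the position opposite the attachment; that acetyl carbonyl is further off and is drawn unchanged. In the trimethylsilyl member, C8 carries a silicon atom with three methyl groups.

Each product is an open-chain trifluoromethyl ketone, with a trans double bond between C8 and C4 and the new carbonyl at C6. The 4-acetylphenyl member gives the aryl enone, and the trimethylsilyl member gives the silyl enone.

All barriers here are electronic energies from one level, B3LYP-D3(BJ)/def2-SVP; a barrier means, for both members, the height above the reactant at its lowest located minimum; the energies in both media rest on the geometries optimised in the gas phase; a gap is called only where it is larger than 1.0 kcal/mol. In the gas phase one finds a barrier of 16.3 kcal/mol for the 4-acetylphenyl member and of 25.5 kcal/mol for the trimethylsilyl member; the 4-acetylphenyl member's is the lower by 9.2 kcal/mol. The 4-acetylphenyl member comes to a barrier of 14.1 kcal/mol in a conductor-like polarizable continuum model of acetonitrile, the trimethylsilyl member to one of 23.9 kcal/mol; between the two lies a gap of 9.8 kcal/mol, the 4-acetylphenyl member being the lower. From the gas phase to the conductor-like model of acetonitrile the 4-acetylphenyl member's barrier moves by -2.2 kcal/mol and the trimethylsilyl member's by -1.6 kcal/mol: the gap (the trimethylsilyl member's barrier less the 4-acetylphenyl member's) goes from +9.2 kcal/mol to +9.8 kcal/mol and so moves by 0.6 kcal/mol. Taking the counted pairs of the class together, 367 pairs of 263 reactions, a barrier's move has a median size of 1.8 kcal/mol, a gap's move one of 0.4 kcal/mol, and eight of ten gaps move by no more than 0.9 kcal/mol; where the gap is called in the gas phase, in 295 pairs, the order holds in the conductor-like model of acetonitrile in 286, turns in none and is too close to call in 9; this pair is one of those counted. If a further pair of this class is in question, the estimate of the gap in the conductor-like model of acetonitrile is the gap in the gas phase, to within 0.9 kcal/mol in eight cases of ten; the barriers themselves move at least twice as far: 1.8 kcal/mol in the median against 0.4 kcal/mol; what is counted is what the change of medium does to a pair's gap, not the error of the continuum model. Here the gap moves by 0.6 kcal/mol, which is within the allowance of 0.9 kcal/mol; the pair's order holds: the 4-acetylphenyl member has the lower barrier in the gas phase and in the conductor-like model of acetonitrile.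

How often such an estimate holds was counted on some computed cases of the class; for further cases it may hold less often.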